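Which bonds have to break in this step, and which have to be made? Read the labels off the reaction as drawn: `COC(=O)[C@:3]12C[C@H](C(F)(F)C(F)(F)F)[C@H:4]([CH:7]=[CH:9]1)[O:6][C:1]2=O>>COC(=O)[C:3]1=[CH:9][CH:7]=[CH:4][C@@H](C(F)(F)C(F)(F)F)C1.O=[C:1]=[O:6]`. As drawn, from left to right, this step is a retro-Diels-Alder loss of carbon dioxide from the bicyclic adduct of a 2-pyrone and an alkene.

Two bonds break, C3-C1 and C4-O6, and you will find no new bond between atoms that were apart on the left. What do you have on the left, then? You have one bicyclic molecule, in which three bridges of two atoms each span the bridgehead carbons C3 and C4. One bridge is the alkene unit C9 and C7, one is a saturated pair of carbons, and one is the lactone unit C1 and O6, with C1 also carrying a carbonyl oxygen. What sits at the reacting atoms? C3 carries the methyl ester group and a methylene carbon; C4 carries a hydrogen and the ring carbon that bears the pentafluoroethyl group.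

And on the right? There you have two molecules. One is carbon dioxide, made of C1, O6 and the carbonyl oxygen that C1 already had. The other is a six-membered carbocycle with two conjugated double bonds. Which drawn bond orders change along the way? C3-C9 rises to a double bond, and so does C7-C4, while C9-C7 drops to a single bond. O6-C1 rises to a double bond, the second carbon-oxygen double bond of carbon dioxide.

One set of geometries, optimised at B3LYP-D3(BJ)/def2-SVP, serves both levels; the energies are electronic, in the gas phase; each reaction energy is taken between the separate, relaxed molecules of the two sides. For this step the calculation gives a reaction energy of -15.9 kcal/mol at B3LYP/def2-SVP and of -9.1 kcal/mol at B3LYP-D3(BJ)/def2-SVP: the reaction energy shifts by +6.8 kcal/mol. Over 384 counted steps of this class, the shift has its median at +6.2 kcal/mol; +5.5 kcal/mol to +7.2 kcal/mol holds eight of ten; this step, one of those counted, lies inside that span. Given a further step of the class, add 6.2 kcal/mol to the value at B3LYP/def2-SVP, and the result estimates that step's reaction energy at B3LYP-D3(BJ)/def2-SVP, with a margin of 1.0 kcal/mol (how far that span reaches from its median); what the margin covers is the shift's spread among the counted steps, not the error of either level. Applied to this step, the rule turns -15.9 kcal/mol into -9.7 kcal/mol (plus 6.2 kcal/mol), where B3LYP-D3(BJ)/def2-SVP gives -9.1 kcal/mol; the difference, 0.6 kcal/mol, is inside the margin.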